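Notes to self, starting at the reactant end, where every bond still stands as drawn. The two partners are `OC/[CH:6]=[NH+:9]\[CH2-:2]` and `C=[CH:4]N`, and the product is `C=[C:4](N)[CH2:2][NH:9][CH2:6]CO`.

Reading the first partner: C2 is a methylene end with a formal negative charge, bonded to N9, which carries the formal positive charge and one hydrogen. N9 is drawn with a double bond to C6, and C6 bears the hydroxymethyl group. In the second partner, C4 is the alkene carbon that bears the amino group, and H4 is the hydrogen on that same carbon. The terminal methylene of the alkene carries no label and is still a double-bond partner of C4 in the product.

What has to happen, read from the drawings: C2-C4 forms, C6-H4 forms, and C4-H4 breaks. The drawn C6-N9 double bond drops to a single bond, and the formal charges are gone in the product. The atoms C2, N9, C6, H4 and C4 close a ring of five atoms at the transition state, so H4 is handed from C4 to C6 across that ring while C2 takes its place on C4.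

Questions for the walk along the path. Where does the transition state lie? How high is the barrier? Does the handover of H4 go as one event, or does H4 leave C4 and only then arrive at C6?

Conventions, once: by bond order is meant the Wiberg bond order in the IAO basis, and energies are given in electronic energy at B3LYP-D3(BJ)/def2-SVP in the gas phase, unless something else is named, and a barrier is counted from the complex of the two partners.

Start of the bond-changing stretch. The things to look at are the distance between the two carbons that are to be joined and where H4 sits relative to C6. In the calculation, at 1% of the stretch of the path in which the bonds change the electronic energy at B3LYP-D3(BJ)/def2-SVP in the gas phase is 15.7 kcal/mol above the complex of the two partners, with C2-C4 at 2.68 Å (bond order 0.05), C6-H4 at 2.09 Å (0.05), C4-H4 at 1.10 Å (0.89).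

Next, the top of the path. The transition state lies at 56% of the stretch of the path in which the bonds change. Its height comes out as a 32.8 kcal/mol barrier in electronic energy above the complex of the two partners at B3LYP-D3(BJ)/def2-SVP in the gas phase. A single point on the same geometry yields a 34.0 kcal/mol barrier in electronic energy above the complex of the two partners at ωB97M-V/def2-TZVP//B3LYP-D3(BJ)/def2-SVP in the gas phase.

Beyond the top, the thing to check is which carbon holds H4 now, and how close C2 has come to C4. On the product side of the saddle point, at 76% of the stretch of the path in which the bonds change the electronic energy at B3LYP-D3(BJ)/def2-SVP in the gas phase is 11.8 kcal/mol above the complex of the two partners, with C2-C4 at 1.96 Å (bond order 0.73), C6-H4 at 1.14 Å (0.82), C4-H4 at 1.80 Å (0.11).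

That leaves the question on the handover of H4. C4-H4 is half changed at 62% of the stretch of the path in which the bonds change, and C6-H4 is half changed at 62% of that stretch. On the two bonds to H4 the computed path says that along the path C4-H4 and C6-H4 change together.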